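The reactant is an open chain in which an imine nitrogen that bears hydrogen is doubly bonded to a methyl-bearing carbon; that carbon is singly bonded to a second nitrogen, which is doubly bonded to a carbon carrying two methyl groups. The labelled reaction is `[H]/[N:8]=[C:5](\C)[N:7]=[C:9](C)[CH3:3]>>C[C-:9]=[N+:7]=[C:5](C)[NH:8][CH3:3]`. One of the two methyl groups changes its place: C3-C9 breaks and C3-N8 forms.

Reactant end of the path, transition state, product end: in that order, the labelled atoms' IAO charges, at B3LYP-D3(BJ)/def2-SVP, in e: C9 0.22, 0.02, -0.11; C3 -0.42, -0.36, -0.27; N8 -0.48, -0.37, -0.35; C5 0.27, 0.24, 0.16; N7 -0.29, -0.23, -0.10. C9 is the imine carbon at the end of the chain, drawn with two methyl groups in the reactant and with one methyl group and a formal negative charge in the product; among the labelled atoms C9 has become more negative by 0.20 e on the way to the transition state, more than any other. N8 is the nitrogen at the other end of the chain, drawn with one hydrogen on both sides of the reaction and with the migrated methyl group in the product; the largest shift toward positive charge among the labelled atoms on the way to the transition state is N8's: 0.11 e. By the transition state about half of the shift in charge on the labelled atoms has taken place.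

Again reactant end, transition state, product end of the path: the Wiberg orders (IAO basis, at B3LYP-D3(BJ)/def2-SVP) of the bonds that change: C3-N8 0.01, 0.51, 1.02; C3-C9 1.02, 0.41, 0.00; C5-N8 1.84, 1.51, 1.10; C5-N7 1.09, 1.27, 1.57. The transition state has a single imaginary frequency of 608i cm-1; of the stretching of the two forming and breaking bonds in that mode C3-N8 makes up the largest share, 77%. Two of the changing bonds end at N8, the new bond to the methyl carbon C3 and the bond to the chain carbon C5, drawn double in the reactant and single in the product. Added up over the changing bonds that end at one atom, the Wiberg orders at the reactant end of the path, at the transition state and at the product end come to: N8 (C3-N8 and C5-N8): 1.85, 2.02, 2.12, at the transition state neither lowest nor highest by as much as 0.10. For the transfer of the methyl group from C9 to N8 the calculation gives a barrier of 99.0 kcal/mol in electronic energy above the minimum at the reactant end of the path at ωB97M-V/def2-TZVP//B3LYP-D3(BJ)/def2-SVP in the gas phase.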